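`[RhH:5]<-1(<-[CH:1]([C@@H]([C@@H]2C[C@@H](O)[C@H](CC2=O)OC)c2ccccc2)=[CH2:2]1)(<-[C-]#[O+])(<-[P](C)(C)C)<-[C-:3]#[O+]`

I begin at the metal, with the groups beside it. Rh5 holds the hydrogen H5, and it holds the alkene C1-C2 side-on. I write the step out.

`[RhH:5]<-1(<-[CH:1]([C@@H]([C@@H]2C[C@@H](O)[C@H](CC2=O)OC)c2ccccc2)=[CH2:2]1)(<-[C-]#[O+])(<-[P](C)(C)C)<-[C-:3]#[O+]>>[Rh:5]([C@H:1]([C@H](c1ccccc1)[C@H]1C(=O)C[C@H](OC)[C@@H](C1)O)[CH3:2])(<-[C-:3]#[O+])(<-[C-]#[O+])<-[P](C)(C)C`

In the starting complex Rh5 bears trimethylphosphine and two carbon monoxide ligands. I follow the chain out from C1: one carbon, bearing a phenyl ring and a cyclohexanone ring with methoxy and hydroxy groups. As drawn, the step is an insertion of an alkene into a rhodium-hydrogen bond that gives the branched alkyl. In the drawing C2-H5 forms while Rh5-H5 and Rh5-C2 break. Both energies and geometries rest on OrbMol v2, a neural network potential. At the start the alkene lies across the line from Rh5 to H5, so its turn is part of the climb.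

The forecaster had the drawing, the kind of step and a note on the starting form, and no number. It read the metal as a crowded centre, with the phosphine pushing electron density onto H5 and the carbonyls withdrawing it, which kept the Rh5-H5 bond fairly polar. It reasoned that the turn of the alkene, cheap in most cases, cost some strain here because C1 carried such a bulky substituent. Insertion through a four-centre saddle point looked easy for a rhodium hydride, and it added a little to that barrier because the branched mode forced the hindered C1 towards the metal and its neighbouring ligands. For the product it pictured a four-coordinate alkyl that lost the back-donation into the alkene and gained only a crowded, weakened metal-carbon bond, while the new carbon-hydrogen bond and a weak contact from a nearby hydrogen paid back much of the cost, leaving the step mildly uphill. An uphill step with an easy barrier suggested a fairly central saddle point, with H5 stretched only a little from the metal and the forming bond to C2 still long.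

Now I turn to the calculation. OrbMol v2 approximates ωB97M-V/def2-TZVPD, and a small network taught at this level on similar steps corrected its electronic energies. I take the energies first. Gas-phase electronic energy is meant, counted from the first minimum. The path takes a climb of 15.9 kcal/mol to the saddle point. The barrier comes from a single initial conformer. On the barrier the forecaster named 13.0 kcal/mol, which is 2.9 kcal/mol too low. The second minimum sits 5.5 kcal/mol below the first. The guess for end minus start, 5.0 kcal/mol, lay 10.5 kcal/mol too high. From the final form I read off a return barrier of 21.4 kcal/mol.

Next I follow the moving hydrogen. Rh5-H5 passes from 1.57 Å in the starting form to 1.62 Å at the top of the barrier. For Rh5-H5 at the saddle point the forecast came to 1.66 Å, 0.04 Å too long. I go on to the carbon that takes it. C2-H5 moves from 1.61 Å at the top of the barrier to 1.09 Å in the final form. On C2-H5 in the transition state the forecaster offered 1.65 Å, which is 0.04 Å too long. Then I look at the metal and the alkene carbons. At the top of the barrier Rh5-C2 stands at 2.25 Å. Rh5-C1 is 2.15 Å at the top of the barrier. At the top of the barrier C1-C2 comes to 1.43 Å; it is 1.40 Å in the starting form and 1.53 Å in the final form. I finish the geometry with the angles around the four moving atoms. At the top of the barrier the angle Rh5-H5-C2 comes to 88°. The angle C1-Rh5-H5 is 77° at the top of the barrier.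

Last, I note the limits of this picture. Electronic energies contain no zero-point energy, while a hydrogen moves in this step. One arrangement of the ligands was computed. The other steps of the cycle were not computed.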